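What is the barrier of the step `O=[N+]([O-])c1cccc(-c2cc[c:4]([N+:8]#[C-:1])cc2)c1>>O=[N+]([O-])c1cccc(-c2cc[c:4]([C:1]#[N:8])cc2)c1` in two kinds of calculation, and what allowance does a next step of its class call for?

The bond to be made is C4-C1 and the bond to be broken is C4-N8. The step drawn here, read from left to right, is a rearrangement of an isocyanide to a nitrile.

The reactant `[C-:1]#[N+:8][c:4]1ccc(-c2cccc([N+](=O)[O-])c2)cc1` consists of two six-membered carbon rings joined by a single bond between one ring carbon of each. One ring carries the isocyano group on C4, para to that link. The other ring carries a nitro group, meta to the link. In the isocyano group, C4 is bonded to N8, N8 is joined to C1 by a triple bond, and C1 is the terminal atom, bearing nothing further. As drawn, N8 has a formal positive charge and C1 a formal negative charge. C4 has two ring carbons as neighbours, each bearing a hydrogen atom, and these are the same on both sides of the arrow. Three atoms carry labels, and the nitro group lies on the other ring, away from all of them. No atom enters or leaves, so reactant and product are isomers. C1 and N8 are joined by a triple bond on both sides of the arrow, and that link is drawn the same throughout.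

The product `[N:8]#[C:1][c:4]1ccc(-c2cccc([N+](=O)[O-])c2)cc1` has C4-C1 as its new bond: C4 now bears C1 of a cyano group, N8 is the terminal atom, and the formal charges on C1 and N8 are gone.

Geometries from B3LYP-D3(BJ)/def2-SVP; on them electronic energies in the gas phase, barriers from the reactant at its lowest located minimum. 42.1 kcal/mol at B3LYP-D3(BJ)/def2-SVP, 39.3 kcal/mol at B3LYP-D3(BJ)/def2-TZVP: this step's barrier moves by -2.8 kcal/mol between the two. That move has a median of -2.8 kcal/mol in its class (192 steps computed alike) and runs from -3.4 kcal/mol to -2.5 kcal/mol in eight of ten: this step lies inside that span. The barrier at B3LYP-D3(BJ)/def2-SVP with the class's median added came within 0.6 kcal/mol of the barrier at B3LYP-D3(BJ)/def2-TZVP in eight of ten or more of these steps: allow for as much on a next step of the class. On this step itself 42.1 kcal/mol with the median added gives 39.3 kcal/mol, 0.0 kcal/mol from the 39.3 kcal/mol at B3LYP-D3(BJ)/def2-TZVP: within that allowance.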